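Start at the reactant end of the path, before any bond has started to change. Two molecules, one step: `CC(=O)[N-:6][N+:1](C)=[CH2:9].Cl[C:8]#[CH:2]>>CC(=O)[N:6]1[N:1](C)[CH2:9][C:8](Cl)=[CH:2]1`. The step drawn here, read from left to right, is a 1,3-dipolar cycloaddition of an azomethine imine to an alkyne.

Note to self: read the partners atom by atom. The azomethine imine is `[CH2:9]=[N+:1](C)[N-:6]C(C)=O`, and its working part is the chain C9, N1, N6. C9 is a methylene end, carrying two hydrogens and joined by a double bond to N1. N1 has the formal plus charge and carries a methyl group. N6 is joined to N1 by a single bond, has the formal minus charge and carries the acetyl group, so a carbonyl carbon stands right next to it, outside the chain. The two charges cancel and the molecule is neutral overall. The alkyne is `[CH:2]#[C:8]Cl`, with two carbons joined by a triple bond. C8 carries the chlorine and C2 carries one hydrogen.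

Now pair the ends. C9-C8 forms between the methylene end and the carbon with the chlorine. N6-C2 forms between the nitrogen with the acetyl group and the carbon with the hydrogen. That makes two new bonds, one at each end of the chain. Two other bonds change order, and neither comes apart. C9-N1 drops to a single bond. C8-C2, triple in the alkyne, is a double bond in the product.

Three atoms from one molecule and two from the other close up into the product, `CC(=O)[N:6]1[CH:2]=[C:8](Cl)[CH2:9][N:1]1C`, a five-membered ring running N6, N1, C9, C8, C2. Take stock of what it carries. N6 keeps the acetyl group and N1 keeps the methyl group, and each is now a neutral nitrogen with three single bonds. C9 is a ring methylene between N1 and C8. C8 keeps the chlorine, C2 keeps its hydrogen, and these two ring carbons share the double bond. The nitrogen-nitrogen bond stays a single bond from end to end, and the formal charges are gone.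

A bond's progress is the share made of its change in Wiberg bond order from end to end of the path; the energies, electronic, in the gas phase, at B3LYP-D3(BJ)/def2-SVP, count from the complex of the two partners. The step has a barrier of 11.9 kcal/mol and a reaction energy of -62.5 kcal/mol. The saddle point has C9-C8 at 2.22 Å (bond order 0.31) and N6-C2 at 2.42 Å (bond order 0.21). At the saddle point the two forming bonds have come 24% of their way on the mean; its class, 57 steps computed alike, has a median of 24%, with eight of ten from 23% to 26%: this step lies at that median. Up to a reaction energy of -58.7 kcal/mol, their median, these steps make up the more downhill half, with saddle points at a median of 24%; the other half at 25%: in this class the two halves do not part clearly; this step is of the more downhill half. Beside two other classes computed alike, from the most downhill on, each with its median reaction energy and the median of how far the bonds have come at its saddle points: this step's own class, 57 steps: -58.7 kcal/mol, 24%; 195 steps of the kind a rearrangement of an isocyanide to a nitrile: -19.3 kcal/mol, 61%; 128 steps of the kind a loss of dihydrogen from a five-membered ring (a 1,4-elimination across the ring): +10.1 kcal/mol, 47%.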